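A: The forecaster could see the structures, the bonds that change, the level and the medium. It could see no number of the calculation.

B: Then show me the step.

A: The step in question is `CCOC(=O)[C@@H:4]([CH:9]=[CH2:7])[N+:3](C)(C)[O-:1]>>CCOC(=O)/[CH:4]=[CH:9]/[CH2:7][O:1][N:3](C)C`.

B: What can be read off the drawing?

A: C4 bears the ester group, a vinyl group and N3. N3 carries two methyl groups and O1, with a formal positive charge on nitrogen and a formal negative charge on oxygen. On the right, nitrogen has lost C4 and keeps its two methyl groups, and O1 now bridges N3 and C7. So C4-N3 breaks and C7-O1 forms, while C9-C4 rises to a double bond and C7-C9 drops to a single bond. The new double bond stands next to the ester group.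

A: The step drawn here, read from left to right, is a [2,3]-Meisenheimer rearrangement of an allylic amine oxide.

B: What did the forecaster make of that drawing?

A: The forecaster reasoned that the formal positive charge on nitrogen would make C4-N3 weak and easy to break. It reasoned that the ester group should stabilize the negative charge developing at C4. The forecaster expected the conjugated product to make the step strongly exothermic. The forecaster concluded that both effects would push the transition state early.

B: And the height of the barrier?

A: The forecaster expected the ester group on C4 to keep the barrier down.

B: The two distances?

A: The forecaster expected C4-N3 to be stretched but far from broken. It reasoned that cleavage at the charged nitrogen should lead and that oxygen should capture C7 only then. The forecaster expected C7-O1 to be the longer of the two.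

B: Now the calculation. Which path are we on?

A: The s-cis one: the oxygen of the carbonyl group on C4 lies on the same side of its bond to C4 as the forming double bond C9-C4.

B: What marks the saddle point?

A: It has a single imaginary frequency of 129i cm-1.

B: Take the breaking bond.

A: The optimised structures show a C4-N3 distance of 1.61 Å at the reactant end of the path and a C4-N3 distance of 1.92 Å at the transition state. The forecast of 2.05 Å for C4-N3 was 0.13 Å too long, which counts as a hit.

B: And the forming bond?

A: Its computed distances are a C7-O1 distance of 1.42 Å at the product end of the path and a C7-O1 distance of 2.71 Å at the transition state. The forecast of 2.20 Å for C7-O1 was 0.51 Å too short.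

A: Next comes the bonding at the saddle point. The bond orders are of Wiberg's kind, in the IAO basis and the charges are IAO charges, at B3LYP-D3(BJ)/def2-SVP.

B: How far have the two bonds come?

A: The saddle point carries a C4-N3 bond order of 0.52 at the transition state and a C7-O1 bond order of 0.10. Along the carbon chain stand a C9-C4 bond order of 1.15 and a C7-C9 bond order of 1.82. Counted against the two ends of the path, C4-N3 stands at 35% of its change in bond order, and C7-O1 stands at 7% of its change in bond order. On average the two forming and breaking bonds stand at 21% of their change in bond order. The blind forecast that the transition state would be early holds: this is an early transition state.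

B: What moves in the imaginary mode?

A: C4-N3 makes up 92% of the stretching of the two forming and breaking bonds in the imaginary mode, and C7-O1 makes up 8% of the stretching of the two forming and breaking bonds in the imaginary mode.

B: And the charges on the atoms of the breaking bond's surroundings?

A: The oxide oxygen starts the list, with O1 with a charge of -0.67 e at the reactant end of the path and O1 with a charge of -0.53 e at the transition state. On the carbon end the calculation places C4 with a charge of -0.09 e at the reactant end of the path and C4 with a charge of -0.15 e at the transition state.

B: That leaves the energies.

A: Unless something else is named, an energy here is a free energy (harmonic, 1 atm) at ωB97M-V/def2-TZVP on geometries from B3LYP-D3(BJ)/def2-SVP in the gas phase and a barrier is counted from the minimum at the reactant end of the path. The step as a whole comes to a -20.6 kcal/mol reaction energy in free energy (harmonic, 1 atm) between the minima at the two ends of the path at ωB97M-V/def2-TZVP//B3LYP-D3(BJ)/def2-SVP in the gas phase.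

B: How high is the climb on the way there?

A: One set of structures, the saddle point and the minima on both sides as optimised at B3LYP-D3(BJ)/def2-SVP, gives a barrier in free energy (harmonic, 1 atm) above the minimum at the reactant end of the path in the gas phase of 1.4 kcal/mol at B3LYP-D3(BJ)/def2-SVP, 2.0 kcal/mol at B3LYP/6-31G(d), 9.2 kcal/mol at M06-2X/6-311+G(d,p), 5.4 kcal/mol at ωB97X-D/def2-SVP and 9.1 kcal/mol at ωB97M-V/def2-TZVP. The blind forecast of 20.0 kcal/mol for the barrier in free energy (harmonic, 1 atm) above the minimum at the reactant end of the path at ωB97M-V/def2-TZVP//B3LYP-D3(BJ)/def2-SVP in the gas phase was 10.9 kcal/mol too high.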